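The methoxy member: `C=C/[CH:7]=[N+:8](/C)[O-:6].CO/[CH:3]=[CH:9]/C>>C=C[C@H:7]1[N:8](C)[O:6][C@@H:3](OC)[C@@H:9]1C`

The methyl member: `C=C/[CH:7]=[N+:8](/C)[O-:6].C/[CH:9]=[CH:3]/C>>C=C[C@@H:7]1[N:8](C)[O:6][C@H:3](C)[C@H:9]1C`

The two reactions drawn here belong to one class: read from left to right, each is a 1,3-dipolar cycloaddition of a nitrone to an alkene.

The single change between the two structures sits on C3: the methoxy member has a methoxy group there, the methyl member a methyl group. The nitrone is the same molecule in both members: C7 carries a vinyl group and a hydrogen and is double-bonded to N8, N8 carries a methyl group and a formal plus charge, and O6 on N8 carries a formal minus charge. The alkene partner has its double bond between C3 and C9, and C9 carries a methyl group in both members. Two bonds form in both reactions: C7-C9 forms at the carbon end of the nitrone, and O6-C3 forms at its oxygen end. C7-N8 drops to a single bond, and C9-C3 drops to a single bond. So the changed group stands directly on an atom that gains a bond. Each product is a saturated five-membered ring of N8, O6, C3, C9 and C7, neutral as drawn. It keeps the vinyl group on C7, the methyl group on N8 and the methyl group on C9, and C3 holds the methoxy or the methyl group next to the ring oxygen.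

Each structure is the one optimised in the gas phase, with the solvent model added by a single-point calculation; the numbers compared are electronic energies at B3LYP-D3(BJ)/def2-SVP; gaps of 1.0 kcal/mol or less are left uncalled; for either member a barrier is the height above the separated molecules. In the gas phase one finds a barrier of 11.8 kcal/mol for the methoxy member and of 13.2 kcal/mol for the methyl member: the methoxy member has the lower barrier, by 1.4 kcal/mol. In a conductor-like polarizable continuum model of acetonitrile the barrier is 15.2 kcal/mol for the methoxy member and 16.4 kcal/mol for the methyl member; between the two lies a gap of 1.2 kcal/mol, the methoxy member being the lower. The methoxy member's barrier moves by +3.4 kcal/mol from the gas phase to the conductor-like model of acetonitrile, the methyl member's by +3.2 kcal/mol; the methyl member's barrier less the methoxy member's makes a gap of +1.4 kcal/mol before the change and of +1.2 kcal/mol after, a move of 0.2 kcal/mol. Over 348 counted pairs, made of 443 reactions of this class, a single barrier moves by a median of 3.1 kcal/mol, the gap of a pair by a median of 0.5 kcal/mol, signs left aside; eight of ten gaps stay within 1.0 kcal/mol; where the gap is called in the gas phase, in 252 pairs, the order holds in the conductor-like model of acetonitrile in 222, turns in 2 and is too close to call in 28; this pair is among those counted. For a further pair of this class, what the gap is in the gas phase serves as the estimate in the conductor-like model of acetonitrile, and eight of ten stay within 1.0 kcal/mol of that; against a gap's 0.5 kcal/mol, a barrier's own median move is 3.1 kcal/mol: twice as much or more; these numbers leave aside how near the continuum model comes to the truth. With 0.2 kcal/mol, the move of this pair's gap lies within the allowance of 1.0 kcal/mol; the methoxy member has the lower barrier in the gas phase and in the conductor-like model of acetonitrile alike: the order holds.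

How often such an estimate holds was counted on some computed cases of the class; for further cases it may hold less often.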